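What do you have to make in `[CH:4]#[N+:2][NH-:1].CC(C)C[CH:9]=[CH2:8]>>CC(C)C[C@H:9]1[NH:1][N:2]=[CH:4][CH2:8]1`? Two new bonds, C4-C8 and N1-C9. As drawn, from left to right, this step is a 1,3-dipolar cycloaddition of a nitrile imine to an alkene.

Does any bond break outright? As drawn, none does: C4-N2 drops to a double bond, and C8-C9 drops to a single bond.

Now take each molecule in turn. What does the nitrile imine `[CH:4]#[N+:2][NH-:1]` look like? It is a chain of three heavy atoms. At one end stands C4, which bears one hydrogen and is drawn with a triple bond to N2. In the middle stands N2, with a formal positive charge and no hydrogen. At the other end stands N1, which bears one hydrogen and a formal negative charge. Hydrogen is the one substituent that you find on C4 and on N1.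

And the alkene `CC(C)C[CH:9]=[CH2:8]`? Its double bond stands at the end of a carbon chain. C8 is a methylene end, with two hydrogens. C9 bears one hydrogen and an isobutyl group, attached through that group's methylene carbon.

Which end of the alkene goes to which end of the chain? As drawn, C4 is joined to C8, the methylene end, and N1 is joined to C9, the carbon that bears the group.

What do you get? The product `CC(C)C[C@H:9]1[NH:1][N:2]=[CH:4][CH2:8]1` holds a new five-membered ring, with no formal charge on N1 or N2. In that ring, C9 is a stereocentre, drawn in one configuration, and it bears the isobutyl group and one hydrogen.

Both barriers count from the separated molecules, at B3LYP-D3(BJ)/def2-SVP in the gas phase, with geometries and harmonic frequencies of that level; in this class two molecules meet at the saddle point.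

Added here is the change in zero-point energy, the energy that a molecule's vibrations keep even at absolute zero.

In electronic energy 4.8 kcal/mol, with zero-point energy 6.3 kcal/mol: this reaction's correction comes to +1.5 kcal/mol.

Four in five of 176 counted reactions of the class show a correction from +0.8 kcal/mol to +1.6 kcal/mol, median +1.4 kcal/mol.

Among these reactions a correction of +1.4 kcal/mol brought the electronic barrier to the one with zero-point energy, within a margin of 0.6 kcal/mol, in at least four cases in five.

Here: 4.8 kcal/mol plus 1.4 kcal/mol makes 6.2 kcal/mol, against 6.3 kcal/mol computed: 0.1 kcal/mol apart, inside the margin.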